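Take the drawing, `NC(=O)C[C:3]([N:7]=[CH2:5])=[CH2:8]>>NC(=O)C[C-:3]1[N+:7](=[CH2:5])[CH2:8]1`: C3 carries a double bond to the methylene end C8, a single bond to the nitrogen N7, and a methylene link out to a primary amide group. A carbon-nitrogen bond forms and a carbon-carbon double bond becomes a single bond: this step and the other members of its class, steps that start from one molecule, taken from a public data set and computed anew, share this pattern of bonds. Membership goes by the changing bonds and by which of them share an atom, not by what else the molecule bears; the largest member has 10 non-hydrogen atoms.

The reactant `[CH2:5]=[N:7][C:3](=[CH2:8])CC(N)=O` is an open chain with no ring and no formal charge. N7 has no hydrogen and sits between C3 and C5, and C5 is a bare methylene end double-bonded to that nitrogen. C8 is a bare methylene end as well, with two hydrogens and nothing else. The amide carbonyl carbon stands two bonds from C3, and the amide nitrogen carries two hydrogens. Of the atoms that react, C3 alone bears a substituent. In this step the nitrogen bonds to the methylene end of the carbon-carbon double bond: C8-N7 forms, and C3-C8 drops to a single bond. The product `[CH2:5]=[N+:7]1[CH2:8][C-:3]1CC(N)=O` has a new three-membered ring, made of one nitrogen and two carbons. Its members are C3, N7 and C8. N7 now bears a formal positive charge and three bonded carbons, with its double bond to C5 outside the ring. C3 bears a formal negative charge and no hydrogen. C8 bears its two hydrogens and two ring bonds.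

In this class one molecule passes through the saddle point; its barriers here are measured from the minimum at the reactant end of the path, at B3LYP-D3(BJ)/def2-SVP, on that level's own geometries and harmonic frequencies, the gas ideal at 1 atm, 298.15 K. To reach a free energy of activation the electronic barrier is corrected for zero-point energy, for thermal enthalpy and, through minus the temperature times its change, for entropy. For this step the calculation gives 64.8 kcal/mol in electronic energy and 61.6 kcal/mol in free energy: its correction is -3.2 kcal/mol. By itself the entropy term is -1.2 kcal/mol: on one molecule's way to the saddle point, translation and nearly all rotation stay as they were. Over 77 counted steps of the class: a median correction of -1.3 kcal/mol, -2.6 kcal/mol to 0.0 kcal/mol for four in five; this step's correction lies under that range. The rule to carry over: electronic barrier less 1.3 kcal/mol gives the barrier in free energy, within 1.3 kcal/mol for at least four in five counted steps. On this step the rule predicts 63.5 kcal/mol, the calculation finds 61.6 kcal/mol, 1.9 kcal/mol away, outside the margin.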